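I begin with what the forecaster could see: the structures, the list of bonds that change, the level and the medium. It could see no number from the calculation, so every length and energy was still open. I put the same drawing in front of me: `COc1cccc([C:5]2=[C:4](Cl)[C@@H:8]3CC[C@H:1]2[C:6]3=[O:3])c1>>COc1cccc([C:5]2=[CH:1]CC[CH:8]=[C:4]2Cl)c1.[C-:6]#[O+:3]`.

The step drawn here, read from left to right, is a cheletropic loss of carbon monoxide from a cyclic ketone to a diene.

I read the reactant atom by atom. It is a bicycle with two bridgeheads, C1 and C8. Three bridges join them. One bridge is the pair C5 and C4, linked by a double bond, with C5 joined to C1 and C4 joined to C8. The aryl group with its methoxy substituent stands on C5, and the chlorine stands on C4. The second bridge is two methylene carbons. The third is one atom, the carbonyl carbon C6, which carries O3.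

Now the changes, as the two sides demand them. C8-C6 breaks. C1-C6 breaks. C6 leaves with O3 as carbon monoxide, and C6-O3 rises to a triple bond. C8-C4 rises to a double bond. C5-C1 rises to a double bond. C4-C5 drops to a single bond. Take the carbonyl bridge away and a six-membered ring stays behind. I am sure of that reading, and I move on to the forecast.

The forecaster reasoned that both bonds to C6 would break in a single event. It expected the breaking bonds to feed directly into the developing pi system. It expected conjugation of the aryl group with the forming diene to lower the barrier. It expected the release of the gas to lower the barrier as well. For the two lengths, it reasoned that the aryl group should delocalize the electron density building up as C1-C6 stretches, but that premise is mistaken: the group stands on C5, the middle carbon of the allyl unit C1-C5-C4, where it cannot delocalize density from C1. On that premise, it judged that the chlorine would offer weaker stabilization on the C8 side. From this it expected C1-C6 to be the longer of the two at the transition state, with C8-C6 the shorter. It expected both bonds to stay short of fully broken there. It expected the transition state to sit near the middle of the path.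

I take the calculation now, one question at a time. Energies are given in free energy (low modes after Grimme, 1 atm) at ωB97M-V/def2-TZVP//B3LYP-D3(BJ)/def2-SVP in the gas phase, unless something else is named, and a barrier is counted from the reactant at its lowest located minimum.

How high is the pass? The reactant has to clear a 35.9 kcal/mol barrier in free energy (low modes after Grimme, 1 atm) above the reactant at its lowest located minimum at ωB97M-V/def2-TZVP//B3LYP-D3(BJ)/def2-SVP in the gas phase. The blind forecast of 23.0 kcal/mol for the barrier in free energy (low modes after Grimme, 1 atm) above the reactant at its lowest located minimum at ωB97M-V/def2-TZVP//B3LYP-D3(BJ)/def2-SVP in the gas phase was 12.9 kcal/mol too low.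

The two ends of the step come next, and the calculation has a reaction energy of -5.6 kcal/mol in free energy (low modes after Grimme, 1 atm) between the separate, relaxed molecules of the two sides at ωB97M-V/def2-TZVP//B3LYP-D3(BJ)/def2-SVP in the gas phase. I note the form of the path too. The path has a single stage.

Now I go to the two bonds that hold the bridge. One bridge bond runs from C8-C6 at 1.55 Å at the reactant end of the path to C8-C6 at 2.17 Å at the transition state. The forecast of 2.05 Å for C8-C6 was 0.12 Å too short, which counts as a hit.

The other bridge bond runs from C1-C6 at 1.54 Å at the reactant end of the path to C1-C6 at 2.04 Å at the transition state. The forecast of 2.20 Å for C1-C6 was 0.16 Å too long. I set the two side by side. C1-C6 at the transition state, 2.04 Å, is shorter than C8-C6, 2.17 Å. The forecast that C1-C6 would be the longer bond does not hold.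

Lengths alone leave the bonding open, so I turn to a second measure. The bond orders are of Wiberg's kind, in the IAO basis and the charges are IAO charges, at B3LYP-D3(BJ)/def2-SVP.

The bridge bonds carry a C8-C6 bond order of 0.36 at the transition state and a C1-C6 bond order of 0.43. The bond order of C8-C6 at the transition state, 0.36, is smaller than that of C1-C6, 0.43.

Inside the ring, the optimised saddle point has a C8-C4 bond order of 1.39 at the transition state, a C5-C1 bond order of 1.33 and a C4-C5 bond order of 1.33. The departing carbonyl group has a C6-O3 bond order of 2.22.

The carbonyl carbon is the atom that leaves, so I compare its two charges: the path runs from a charge of 0.40 e on C6 at the reactant end of the path to a charge of 0.19 e on C6 at the transition state.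

Now the last question: where on the path does the saddle point stand? C8-C6 has covered 61% of the way to its product bond order. C1-C6 has covered 53% of the way to its product bond order. The two breaking bonds have made 57% of their change in bond order on average. The calculation also assigns the step a synchronicity of 0.94 at the transition state. The blind forecast that the transition state would be central holds: the saddle point is central.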